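`CC(=O)/[CH:1]=[CH:2]/[CH:5]=[CH2:4].CC/[CH:8]=[N:6]/C`

Six reacting atoms make up the ring at the saddle point of this step, C1, C2, C5, C4, C8 and N6: `CC(=O)/[CH:1]=[CH:2]/[CH:5]=[CH2:4].CC/[CH:8]=[N:6]/C>>CC[C@@H:8]1[CH2:4][CH:5]=[CH:2][C@@H:1](C(C)=O)[N:6]1C`. As drawn, from left to right, this step is a hetero-Diels-Alder reaction of a diene with a heterodienophile.

Reading the drawing: the chain runs C1, C2, C5, C4, with the carbonyl group on C1. C8 carries the ethyl group and N6 carries a methyl group. Two bonds form, C4-C8 and C1-N6. C5-C2 rises to a double bond. C4-C5 and C2-C1 drop to single bonds, and C8-N6 drops to a single bond. The shape at the saddle point is exo, and s-cis at the carbonyl group on C1.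

The saddle point and the minima on both sides were optimised at B3LYP-D3(BJ)/def2-SVP, the geometry's own level; each other level in these notes is a single point on those geometries. Open questions for later me: how high is the barrier over the separated molecules? What does each other level make of it? And how far apart do the reaction energies sit?

The setting, unless another is named: electronic energy, B3LYP-D3(BJ)/def2-SVP, the gas phase, with a barrier measured from the separated molecules.

Shifts go before barriers here, one level at a time. To begin, going from B3LYP-D3(BJ)/def2-SVP to B3LYP/6-31G(d)//B3LYP-D3(BJ)/def2-SVP, in electronic energy in the gas phase, raises the barrier, counted from the separated molecules, by 12.1 kcal/mol. On that basis set again, going from B3LYP-D3(BJ)/def2-SVP to B3LYP-D3(BJ)/6-31G(d)//B3LYP-D3(BJ)/def2-SVP, in electronic energy in the gas phase, moves the barrier, counted from the separated molecules, by 0.1 kcal/mol: the two values count as about the same. With functional and basis set both changed, going from B3LYP-D3(BJ)/def2-SVP to M06-2X/6-311+G(d,p)//B3LYP-D3(BJ)/def2-SVP, in electronic energy in the gas phase, raises the barrier, counted from the separated molecules, by 2.8 kcal/mol. Two levels remain. For the first of them, going from B3LYP-D3(BJ)/def2-SVP to ωB97M-V/def2-TZVP//B3LYP-D3(BJ)/def2-SVP, in electronic energy in the gas phase, raises the barrier, counted from the separated molecules, by 5.6 kcal/mol. For the second, staying on the geometry's own basis set, going from B3LYP-D3(BJ)/def2-SVP to ωB97X-D/def2-SVP//B3LYP-D3(BJ)/def2-SVP, in electronic energy in the gas phase, raises the barrier, counted from the separated molecules, by 3.2 kcal/mol.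

Now the barriers themselves, with the geometry's own level at the head. One set of structures, the saddle point and the minima on both sides as optimised at B3LYP-D3(BJ)/def2-SVP, gives a barrier in electronic energy above the separated molecules in the gas phase of 17.9 kcal/mol at B3LYP-D3(BJ)/def2-SVP, 30.0 kcal/mol at B3LYP/6-31G(d), 17.8 kcal/mol at B3LYP-D3(BJ)/6-31G(d), 20.7 kcal/mol at M06-2X/6-311+G(d,p), 23.5 kcal/mol at ωB97M-V/def2-TZVP and 21.1 kcal/mol at ωB97X-D/def2-SVP.

Now the other end of the path: the product `CC[C@@H]1CC=C[C@@H](C(C)=O)N1C` against `C=C/C=C/C(C)=O` and `CC/C=N/C` as separate molecules. The geometry's own level gives a -28.1 kcal/mol reaction energy in electronic energy between the separate, relaxed molecules of the two sides at B3LYP-D3(BJ)/def2-SVP in the gas phase. The first single point comes out with a -14.0 kcal/mol reaction energy in electronic energy between the separate, relaxed molecules of the two sides at B3LYP/6-31G(d)//B3LYP-D3(BJ)/def2-SVP in the gas phase. Its partner on that basis set has a -26.0 kcal/mol reaction energy in electronic energy between the separate, relaxed molecules of the two sides at B3LYP-D3(BJ)/6-31G(d)//B3LYP-D3(BJ)/def2-SVP in the gas phase. Next in line stands a -31.0 kcal/mol reaction energy in electronic energy between the separate, relaxed molecules of the two sides at M06-2X/6-311+G(d,p)//B3LYP-D3(BJ)/def2-SVP in the gas phase. Then comes a -30.1 kcal/mol reaction energy in electronic energy between the separate, relaxed molecules of the two sides at ωB97M-V/def2-TZVP//B3LYP-D3(BJ)/def2-SVP in the gas phase. The final level in the order brings a -37.0 kcal/mol reaction energy in electronic energy between the separate, relaxed molecules of the two sides at ωB97X-D/def2-SVP//B3LYP-D3(BJ)/def2-SVP in the gas phase.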